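In `Cl[C:6]([CH:9]=[CH2:5])=[CH2:2].CC(=O)OC[CH:1]=[O:3]>>CC(=O)OC[C@@H:1]1[CH2:2][C:6](Cl)=[CH:9][CH2:5][O:3]1` the bonds to be made are C2-C1 and C5-O3. Of the double bonds in the drawing, C1-O3 drops to a single bond. C2-C6 and C9-C5 each drop to a single bond, and C6-C9 rises to a double bond. C1 and O3 are the carbonyl pair of the aldehyde, and C1 bears the acetoxymethyl group. C2, C6, C9 and C5 are the four carbons of the diene, with the chlorine on C6. The product has a six-membered ring made up of C1, C2, C6, C9, C5 and O3.

The step drawn here, read from left to right, is a hetero-Diels-Alder reaction of a diene with a heterodienophile. At the saddle point the reacting atoms form a ring of six atoms, and the transition state is exo. This saddle point and the minima on both sides were optimised at B3LYP-D3(BJ)/def2-SVP. How high is the barrier at the level of the optimisation, and what is the energy of the whole step? How far do those two numbers differ at other levels on the same geometries?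

The level is B3LYP-D3(BJ)/def2-SVP in the gas phase, the energies are given in electronic energy and a barrier is counted from the separated molecules, unless something else is named. The calculation gives a barrier of 16.9 kcal/mol above the separated molecules, in electronic energy at B3LYP-D3(BJ)/def2-SVP in the gas phase. The step itself has a -30.5 kcal/mol reaction energy between the separate, relaxed molecules of the two sides, in electronic energy at B3LYP-D3(BJ)/def2-SVP in the gas phase.

Every other level here is a single point on those geometries. The series begins with one functional under three basis sets. Its opening entry is a barrier of 19.0 kcal/mol above the separated molecules, in electronic energy at M06-2X/6-31G(d)//B3LYP-D3(BJ)/def2-SVP in the gas phase. The same single point carries a -36.2 kcal/mol reaction energy between the separate, relaxed molecules of the two sides, in electronic energy at M06-2X/6-31G(d)//B3LYP-D3(BJ)/def2-SVP in the gas phase. In electronic energy in the gas phase, the change from B3LYP-D3(BJ)/def2-SVP to M06-2X/6-31G(d)//B3LYP-D3(BJ)/def2-SVP raises the barrier, counted from the separated molecules, by 2.1 kcal/mol.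

What does the second basis set give? The answer is a barrier of 22.2 kcal/mol above the separated molecules, in electronic energy at M06-2X/6-311+G(d,p)//B3LYP-D3(BJ)/def2-SVP in the gas phase. Beside it stands a -31.1 kcal/mol reaction energy between the separate, relaxed molecules of the two sides, in electronic energy at M06-2X/6-311+G(d,p)//B3LYP-D3(BJ)/def2-SVP in the gas phase. In electronic energy in the gas phase, the change from B3LYP-D3(BJ)/def2-SVP to M06-2X/6-311+G(d,p)//B3LYP-D3(BJ)/def2-SVP raises the barrier, counted from the separated molecules, by 5.3 kcal/mol.

The third basis set brings a barrier of 23.8 kcal/mol above the separated molecules, in electronic energy at M06-2X/def2-TZVP//B3LYP-D3(BJ)/def2-SVP in the gas phase. For the whole step there is a -29.5 kcal/mol reaction energy between the separate, relaxed molecules of the two sides, in electronic energy at M06-2X/def2-TZVP//B3LYP-D3(BJ)/def2-SVP in the gas phase. In electronic energy in the gas phase, the change from B3LYP-D3(BJ)/def2-SVP to M06-2X/def2-TZVP//B3LYP-D3(BJ)/def2-SVP raises the barrier, counted from the separated molecules, by 6.9 kcal/mol.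

Two other functionals complete the series, and the question for each is the same. The basis set of the optimisation returns in a barrier of 20.3 kcal/mol above the separated molecules, in electronic energy at ωB97X-D/def2-SVP//B3LYP-D3(BJ)/def2-SVP in the gas phase. That single point also carries a -35.6 kcal/mol reaction energy between the separate, relaxed molecules of the two sides, in electronic energy at ωB97X-D/def2-SVP//B3LYP-D3(BJ)/def2-SVP in the gas phase. In electronic energy in the gas phase, the change from B3LYP-D3(BJ)/def2-SVP to ωB97X-D/def2-SVP//B3LYP-D3(BJ)/def2-SVP raises the barrier, counted from the separated molecules, by 3.4 kcal/mol.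

The remaining level yields a barrier of 23.7 kcal/mol above the separated molecules, in electronic energy at ωB97M-V/def2-TZVP//B3LYP-D3(BJ)/def2-SVP in the gas phase. Its value for the step is a -29.0 kcal/mol reaction energy between the separate, relaxed molecules of the two sides, in electronic energy at ωB97M-V/def2-TZVP//B3LYP-D3(BJ)/def2-SVP in the gas phase. In electronic energy in the gas phase, the change from B3LYP-D3(BJ)/def2-SVP to ωB97M-V/def2-TZVP//B3LYP-D3(BJ)/def2-SVP raises the barrier, counted from the separated molecules, by 6.8 kcal/mol.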